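`C1C[CH:5]([OH:9])C1`

C5 of cyclobutanol, `[OH:9][CH:5]1CCC1`, is the ring carbon that bears the hydroxyl group, whose oxygen is O9 and whose hydrogen is H9; H5 is the one hydrogen on C5. The other two bonds of C5 run to ring methylene groups, and a third methylene group stands across the ring from C5. The carbon ring has four atoms, and no atom carries a formal charge. The step as drawn is `C1C[CH:5]([OH:9])C1>>[H][H].C1C[C:5](=[O:9])C1`. The bonds that change in this step: a hydrogen-hydrogen bond forms, a carbon-hydrogen bond breaks, a hydrogen-oxygen bond breaks and a carbon-oxygen single bond becomes a double bond; the members of its class, steps that start from one molecule, drawn from two public data sets and recomputed here, share this pattern. In the steps of one class the same bonds change and the same ones share an atom; the members have at most 9 non-hydrogen atoms.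

Which atoms does the step involve? It starts from one molecule and ends in two. The two hydrogens H5 and H9 leave the alcohol: C5-H5 breaks at the carbon, O9-H9 breaks at the oxygen, and H9-H5 forms between them, which gives dihydrogen, `[H][H]`.

What do the reacting atoms make up at the saddle point? There C5, O9, H9 and H5 form a ring of four atoms, taken in that order.

What is new in the product? In cyclobutanone, `[O:9]=[C:5]1CCC1`, O9-C5 rises to a double bond, a carbonyl group on the ring, and neither C5 nor O9 now bears a hydrogen.

Geometries from B3LYP-D3(BJ)/def2-SVP; on them electronic energies in the gas phase, barriers from the minimum at the reactant end of the path. At B3LYP/def2-SVP this step's barrier is 85.3 kcal/mol, at B3LYP-D3(BJ)/def2-SVP 84.7 kcal/mol: a move by -0.6 kcal/mol. That move has a median of -0.5 kcal/mol in its class (106 steps computed alike) and runs from -1.0 kcal/mol to -0.3 kcal/mol in eight of ten: this step lies inside that span. The class's median move is small, -0.5 kcal/mol, so it is the allowance that counts; take the barrier at B3LYP/def2-SVP of a next step computed alike and add the median of its class; the barrier at B3LYP-D3(BJ)/def2-SVP should lie within 0.5 kcal/mol of that: eight of ten or more of the counted steps lay inside. If nothing is added, this step's barrier at B3LYP/def2-SVP is 0.6 kcal/mol off the one at B3LYP-D3(BJ)/def2-SVP; the sum with the median, 84.8 kcal/mol, is 0.1 kcal/mol off, within the allowance. The 106 steps counted include this step.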